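Start with the ring of six reacting atoms in which the bonds change, and trace it for yourself in the reaction as drawn: `C=C[CH2:4][CH2:1][O:6][C:5](C)=[O:3]>>C=C[CH:4]=[CH2:1].C[C:5](=[O:6])[OH:3]`. The step drawn here, read from left to right, is an ester pyrolysis (syn elimination of an acid from a carboxylic or carbonic ester).

Which atoms make up that ring? Go from C4 to C1, on to O6, C5 and O3, and close at H4. What stands on the left? One molecule, the acetate ester `C=C[CH2:4][CH2:1][O:6][C:5](C)=[O:3]`, with its ester group on the methylene end C1. And on the right? Two molecules, butadiene `C=C[CH:4]=[CH2:1]` and acetic acid `C[C:5](=[O:6])[OH:3]`. Which bond is new? You have one: H4-O3 forms, on the carbonyl oxygen of the ester. Which bonds are gone? H4-C4 breaks, and C1-O6 breaks. What do the other ring bonds do? C4-C1 rises to a double bond, O6-C5 rises to a double bond, and C5-O3 drops to a single bond. You can see the two oxygens trade roles: O3 is the hydroxyl oxygen of the acid, O6 its carbonyl oxygen. What sits at the reacting atoms? A vinyl group stands on C4, next to the new double bond, and a methyl group stands on C5.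

Both reaction energies are differences between the separate, relaxed molecules of the two sides, product side less reactant side; energies, geometries and harmonic frequencies alike come from B3LYP-D3(BJ)/def2-SVP, gas phase; the class is one in which one molecule becomes two. This step has an electronic reaction energy of 15.3 kcal/mol; with zero-point energy it stands at 12.3 kcal/mol: a correction of -3.0 kcal/mol. The correction is a change in zero-point energy, the energy that every vibration keeps even at absolute zero: one molecule ends as two, so some vibrations have turned into free motion, and the product side holds less zero-point energy. Across all classes, over 8,144 computed steps in which one molecule becomes two (none larger than 24 non-hydrogen atoms), the corrections have their median at -3.8 kcal/mol; -5.0 kcal/mol to -2.4 kcal/mol holds four in five; so a step of no known class is estimated by its electronic reaction energy less 3.8 kcal/mol, with 1.4 kcal/mol as the margin. Narrowed to this class (226 counted steps) the median correction is -3.0 kcal/mol and four in five fall between -3.5 kcal/mol and -2.4 kcal/mol; this step lies inside that range. Knowing the class sharpens the estimate: take 3.0 kcal/mol off the electronic reaction energy of a further step to reach the one with zero-point energy, margin 0.6 kcal/mol, as far as that range reaches from the median; the margins told here describe the correction's spread, not the reaction energy's accuracy. For this step the coarser estimate is 11.5 kcal/mol, the computed value 12.3 kcal/mol: 0.8 kcal/mol away, inside the coarser rule's margin of 1.4 kcal/mol. The class's rule on this step: 15.3 kcal/mol less 3.0 kcal/mol gives 12.3 kcal/mol, which is the computed value to the tenth; on this step the class's rule is the closer of the two.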